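Which bonds have to be made and broken in `C[Si:6](C)(C)[O:2]/[CH:3]=[CH:5]\[CH:7]=[N:4]\C1CC1>>C[Si:6](C)(C)[N:4](C1CC1)/[CH:7]=[CH:5]\[CH:3]=[O:2]`? N4-Si6 has to form and O2-Si6 has to break.

The step drawn here, read from left to right, is a 1,5-shift of a silyl group from oxygen to nitrogen.

What are you looking at on the left? It is an open chain of five heavy atoms, O2, C3, C5, C7 and N4, with double bonds at C3-C5 and N4-C7 and a single bond at C5-C7. C3, C5 and C7 each carry one hydrogen. What stands at the two ends of the chain? O2 is bonded to Si6, and Si6 bears three methyl groups. N4 bears a cyclopropyl group, a three-membered carbon ring.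

And what is new on the right? N4 now bears Si6 beside the cyclopropyl group and C7, and O2 is a carbonyl oxygen with no silicon on it. C3-O2 rises to a double bond and C5-C3 drops to a single bond. C7-C5 rises to a double bond and N4-C7 drops to a single bond.

Counted from the reactant at its lowest located minimum: electronic energies, gas phase, geometries from B3LYP-D3(BJ)/def2-SVP throughout. -1.3 kcal/mol: by so much this step's barrier moves from M06-2X/def2-TZVP, 17.1 kcal/mol, to ωB97M-V/def2-TZVP, 15.8 kcal/mol. That move has a median of -1.2 kcal/mol in its class (64 steps computed alike) and runs from -1.8 kcal/mol to -0.7 kcal/mol in eight of ten: this step lies inside that span. What to allow for on a next step of this class computed alike: 0.6 kcal/mol around the barrier at M06-2X/def2-TZVP with the class's median added, as in eight of ten or more of these steps. 1.3 kcal/mol is this step's miss with nothing added, 0.1 kcal/mol its miss with the median added (17.1 kcal/mol gives 15.9 kcal/mol, against 15.8 kcal/mol at ωB97M-V/def2-TZVP); the second is within the allowance. The 64 steps counted include this step.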